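Which bonds change in the step `CC(C)[N@@H+:6]([O-:1])[CH2:3]C>>CC(C)[NH:6][O:1][CH2:3]C`, and what stands at each reacting atom on the two sides of it? C3-O1 has to be made and C3-N6 has to be broken. The steps of one class all share one pattern of changing bonds between the same elements; in this step a carbon-oxygen bond forms and a carbon-nitrogen bond breaks; the members are steps that start from one molecule, taken from a public data set and computed anew. Of a structure only the changing bonds, and which of them have an atom in common, decide on membership; 10 non-hydrogen atoms is the largest member's size.

The starting molecule is one neutral species with two formal charges on neighbouring atoms: N6 carries the positive charge and O1 the negative one. N6 has four substituents: O1, a hydrogen, an isopropyl group and the methylene carbon C3. These four are all different, and N6 is drawn as a stereocentre. O1 is bonded to N6 alone and is a terminal atom of the molecule. C3 bears two hydrogens and a methyl group besides N6, which makes it the carbon of an ethyl group on nitrogen. The new bond C3-O1 joins that carbon to the terminal oxygen, and C3-N6 is lost in the same step. The product carries no formal charges. In it, O1 stands between N6 and C3 as a two-coordinate oxygen, C3 bears O1 in place of N6, and N6 is a neutral three-coordinate nitrogen that is no stereocentre.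

Both barriers count from the minimum at the reactant end of the path, at B3LYP-D3(BJ)/def2-SVP in the gas phase, with geometries and harmonic frequencies of that level; in this class one molecule passes through the saddle point. The zero-point energy is the vibrational energy left at absolute zero; the saddle point's share less the starting point's is added to the electronic barrier. This step has an electronic barrier of 60.6 kcal/mol; with zero-point energy it stands at 58.3 kcal/mol: a correction of -2.3 kcal/mol. 137 steps of the class are counted: their median correction is -2.1 kcal/mol, and four of five run from -2.7 kcal/mol to -0.9 kcal/mol; this step's correction lies inside that range. For a further step of the class: its electronic barrier less 2.1 kcal/mol, margin 1.2 kcal/mol: enough in at least four of five counted steps. 60.6 kcal/mol less 2.1 kcal/mol leaves 58.5 kcal/mol; computed: 58.3 kcal/mol; the gap, 0.2 kcal/mol, lies inside the margin.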